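Two bonds have to be made in `CCOC(=O)[C:1]#[N+:2][S-:6].CC(C)(C)[C:7]#[CH:5]>>CCOC(=O)[c:1]1[n:2][s:6][c:7](C(C)(C)C)[cH:5]1`: C1-C5 and S6-C7. No bond has to be broken outright. C1-N2 and C5-C7 stay in place, each a triple bond on the left and a ring bond on the right. The step drawn here, read from left to right, is a 1,3-dipolar cycloaddition of a nitrile sulfide to an alkyne. C1 carries the ester group, C7 the tert-butyl group and C5 its hydrogen, while N2 holds the formal positive charge and S6 the formal negative charge of the left-hand structure. Sulfur S6 is to meet C7, the carbon with the tert-butyl group, and C5, the carbon with the hydrogen, is to meet C1. The drawn product has a five-membered ring of three carbons, one nitrogen and one sulfur, and it carries no formal charges.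

The saddle point and the minima on both sides were optimised at B3LYP-D3(BJ)/def2-SVP. Every other level named below is a single point on those geometries. Three questions stand open. How high is the barrier at each of these levels? What does each level give for the reaction energy? And how far does each barrier lie from the value at the level of the geometries?

One convention applies: unless something else is named, an energy here is an electronic energy at B3LYP-D3(BJ)/def2-SVP in the gas phase, and a barrier is counted from the separated molecules. The optimised structures give a barrier of 2.5 kcal/mol in electronic energy above the separated molecules at B3LYP-D3(BJ)/def2-SVP in the gas phase. A first single point yields a barrier of 10.0 kcal/mol in electronic energy above the separated molecules at B3LYP/6-31G(d)//B3LYP-D3(BJ)/def2-SVP in the gas phase. The second in the series returns a barrier of 2.4 kcal/mol in electronic energy above the separated molecules at B3LYP-D3(BJ)/6-31G(d)//B3LYP-D3(BJ)/def2-SVP in the gas phase. Three further levels share one basis set. Of these, the calculation assigns the first a barrier of 9.5 kcal/mol in electronic energy above the separated molecules at M06-2X/def2-TZVP//B3LYP-D3(BJ)/def2-SVP in the gas phase. The next has a barrier of 10.2 kcal/mol in electronic energy above the separated molecules at ωB97X-D/def2-TZVP//B3LYP-D3(BJ)/def2-SVP in the gas phase. The last of the three has a barrier of 8.4 kcal/mol in electronic energy above the separated molecules at ωB97M-V/def2-TZVP//B3LYP-D3(BJ)/def2-SVP in the gas phase.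

Now the two ends of the step, reactants and product. The starting entry here is a reaction energy in electronic energy between the separate, relaxed molecules of the two sides at B3LYP-D3(BJ)/def2-SVP in the gas phase that comes to -86.9 kcal/mol. The single points in the same order begin with a reaction energy in electronic energy between the separate, relaxed molecules of the two sides at B3LYP/6-31G(d)//B3LYP-D3(BJ)/def2-SVP in the gas phase that comes to -79.4 kcal/mol. Beside it stands a reaction energy in electronic energy between the separate, relaxed molecules of the two sides at B3LYP-D3(BJ)/6-31G(d)//B3LYP-D3(BJ)/def2-SVP in the gas phase that comes to -88.2 kcal/mol. The levels with the shared basis set contribute a reaction energy in electronic energy between the separate, relaxed molecules of the two sides at M06-2X/def2-TZVP//B3LYP-D3(BJ)/def2-SVP in the gas phase that comes to -88.0 kcal/mol. The next entry is a reaction energy in electronic energy between the separate, relaxed molecules of the two sides at ωB97X-D/def2-TZVP//B3LYP-D3(BJ)/def2-SVP in the gas phase that comes to -91.2 kcal/mol. The series closes with a reaction energy in electronic energy between the separate, relaxed molecules of the two sides at ωB97M-V/def2-TZVP//B3LYP-D3(BJ)/def2-SVP in the gas phase that comes to -94.0 kcal/mol.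

What remains is the barrier of each level set against that of the geometries, in the same order. To begin with, going from B3LYP-D3(BJ)/def2-SVP to B3LYP/6-31G(d)//B3LYP-D3(BJ)/def2-SVP, in electronic energy in the gas phase, raises the barrier, counted from the separated molecules, by 7.5 kcal/mol. Next, going from B3LYP-D3(BJ)/def2-SVP to B3LYP-D3(BJ)/6-31G(d)//B3LYP-D3(BJ)/def2-SVP, in electronic energy in the gas phase, moves the barrier, counted from the separated molecules, by 0.1 kcal/mol, which counts as about the same. Among the levels with the shared basis set, going from B3LYP-D3(BJ)/def2-SVP to M06-2X/def2-TZVP//B3LYP-D3(BJ)/def2-SVP, in electronic energy in the gas phase, raises the barrier, counted from the separated molecules, by 7.1 kcal/mol. In the same comparison, going from B3LYP-D3(BJ)/def2-SVP to ωB97X-D/def2-TZVP//B3LYP-D3(BJ)/def2-SVP, in electronic energy in the gas phase, raises the barrier, counted from the separated molecules, by 7.8 kcal/mol. Finally, going from B3LYP-D3(BJ)/def2-SVP to ωB97M-V/def2-TZVP//B3LYP-D3(BJ)/def2-SVP, in electronic energy in the gas phase, raises the barrier, counted from the separated molecules, by 6.0 kcal/mol.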